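In `CCC(=O)/[CH:6]=[S+:5]/[O-:4].CS[CH:9]=[CH2:7]>>CCC(=O)[C@H:6]1[S:5][O:4][C@H:9](SC)[CH2:7]1` two bonds have to be made, C6-C7 and O4-C9. C6 carries the carbonyl group and is doubly bonded to S5, which in turn holds O4. On the other partner, C7 is the methylene end and C9 carries the methylthio group. As C6-C7 forms, C6-S5 drops to a single bond. C7-C9 drops to a single bond as well. S5 bears a formal positive charge and O4 a formal negative one, and in the product both are neutral as drawn. The new bonds join the two partners into a ring of five atoms: C6, S5, O4, C9 and C7. As drawn, from left to right, this step is a 1,3-dipolar cycloaddition of a sulfine (a thiocarbonyl oxide) to an alkene. This sulfine has two forms, and this step starts from the one with the larger group on carbon across from the oxygen; its barrier and reaction energy count from that form alone.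

The saddle point and the minima on both sides were optimised at B3LYP-D3(BJ)/def2-SVP. At the saddle point the reacting atoms form a ring of five atoms, and the shape is exo, with the carbonyl group s-trans to the C6-S5 double bond. Every other level enters as a single point on those structures. What does it cost to reach this saddle point, and how far does that number differ from level to level? Which way does each of the other levels take it? For what comes now, unless something else is named, barriers are counted from the separated molecules and given in electronic energy, in the gas phase, at B3LYP-D3(BJ)/def2-SVP.

The shifts come ahead of the barriers themselves. The first level to take is B3LYP/def2-SVP. From B3LYP-D3(BJ)/def2-SVP to B3LYP/def2-SVP//B3LYP-D3(BJ)/def2-SVP the barrier, counted from the separated molecules, rises by 8.7 kcal/mol; both barriers are in electronic energy in the gas phase. A second functional comes next. From B3LYP-D3(BJ)/def2-SVP to M06-2X/6-31G(d)//B3LYP-D3(BJ)/def2-SVP the barrier, counted from the separated molecules, rises by 4.5 kcal/mol; both barriers are in electronic energy in the gas phase. For the third level the functional stays and the basis set changes. From B3LYP-D3(BJ)/def2-SVP to M06-2X/def2-TZVP//B3LYP-D3(BJ)/def2-SVP the barrier, counted from the separated molecules, rises by 9.2 kcal/mol; both barriers are in electronic energy in the gas phase.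

Now the barriers, in the same order, opening with the level of the geometry. The calculation starts from a barrier of 2.4 kcal/mol in electronic energy above the separated molecules at B3LYP-D3(BJ)/def2-SVP in the gas phase. The first single point yields a barrier of 11.1 kcal/mol in electronic energy above the separated molecules at B3LYP/def2-SVP//B3LYP-D3(BJ)/def2-SVP in the gas phase. With the second functional the calculated value is a barrier of 6.9 kcal/mol in electronic energy above the separated molecules at M06-2X/6-31G(d)//B3LYP-D3(BJ)/def2-SVP in the gas phase. The third single point brings a barrier of 11.6 kcal/mol in electronic energy above the separated molecules at M06-2X/def2-TZVP//B3LYP-D3(BJ)/def2-SVP in the gas phase.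

The other end of the path is the ring product, with C6-C7 and O4-C9 in place. How much energy separates it from the two starting molecules at each level? The level of the geometry has a reaction energy that comes to -47.1 kcal/mol in electronic energy between the separate, relaxed molecules of the two sides at B3LYP-D3(BJ)/def2-SVP in the gas phase. The first single point on the same minima brings a reaction energy that comes to -38.7 kcal/mol in electronic energy between the separate, relaxed molecules of the two sides at B3LYP/def2-SVP//B3LYP-D3(BJ)/def2-SVP in the gas phase. The second functional yields a reaction energy that comes to -54.5 kcal/mol in electronic energy between the separate, relaxed molecules of the two sides at M06-2X/6-31G(d)//B3LYP-D3(BJ)/def2-SVP in the gas phase. The list closes with a reaction energy that comes to -39.8 kcal/mol in electronic energy between the separate, relaxed molecules of the two sides at M06-2X/def2-TZVP//B3LYP-D3(BJ)/def2-SVP in the gas phase.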